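How do I read the step `O=[c:9]1[o:1][c:5](-c2ccc(-c3cccc(F)c3)cc2)[n:2][s:6]1>>O=[C:9]=[O:1].Fc1cccc(-c2ccc([C:5]#[N+:2][S-:6])cc2)c1`, bond by bond?

Start with the two bonds that have to break, C5-O1 and S6-C9. The step drawn here, read from left to right, is a loss of carbon dioxide from a 1,3,4-oxathiazol-2-one to a nitrile sulfide.

Now take the left side atom by atom. The reactant, `O=[c:9]1[o:1][c:5](-c2ccc(-c3cccc(F)c3)cc2)[n:2][s:6]1`, is built on a five-membered ring of O1, C5, N2, S6 and C9. C9 is a carbonyl carbon: it carries an oxygen outside the ring by a double bond, and its neighbours in the ring are O1 and S6. C5 stands between O1 and N2 and carries the only substituent on the ring. That substituent is a benzene ring with a second benzene ring at its para position, and the second ring has a fluorine meta to the link between the two rings. The sulfur, S6, is bonded to N2 and C9.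

The right side holds two separate molecules. One is carbon dioxide, `O=[C:9]=[O:1]`, with C9 between O1 and the oxygen that was outside the ring. C9-O1 rises to a double bond. The other is the nitrile sulfide, `Fc1cccc(-c2ccc([C:5]#[N+:2][S-:6])cc2)c1`, an open chain of C5, N2 and S6, with the same substituent on C5. C5 now has two neighbours, N2 and the first benzene ring. C5-N2 rises to a triple bond. No pair of atoms is newly joined on the product side: each bond of the reacting atoms there links atoms that were already neighbours in the reactant. S6 is a terminal atom, bonded to N2 alone. The drawing gives N2 a formal positive charge and S6 a formal negative charge, while the reactant carries formal charges on none of its atoms.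

The comparison is of electronic energies in the gas phase; the geometries come from B3LYP-D3(BJ)/def2-SVP and stay the same at both levels; by reaction energy is meant the difference between the separate, relaxed molecules of the two sides. For this step the calculation gives a reaction energy of 17.3 kcal/mol at M06-2X/def2-TZVP and of 22.0 kcal/mol at ωB97M-V/def2-TZVP: a shift of +4.7 kcal/mol. In this class, with 261 steps counted, shifts run from +4.4 kcal/mol to +5.0 kcal/mol in eight cases of ten, with a median of +4.7 kcal/mol; this step, one of those counted, lies inside that span. For a further step in this class, the reaction energy at ωB97M-V/def2-TZVP is estimated as the one at M06-2X/def2-TZVP plus 4.7 kcal/mol, give or take 0.3 kcal/mol, as far as that span reaches from the median; such a margin covers the move from one level to the other and says nothing of the error left at the second. Worked on this step, 17.3 kcal/mol plus 4.7 kcal/mol makes 22.0 kcal/mol: the value at ωB97M-V/def2-TZVP, to the tenth.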